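`COC(=O)[N-:5]/[N+:7](C)=[N:2]/C.C[C:9]#[C:1]C>>COC(=O)[N:5]1[N:7](C)[N:2](C)[C:9](C)=[C:1]1C`

`C/[N:2]=[N+:7](\C)[N-:5]C(=O)C(F)(F)F.C[C:9]#[C:1]C>>C[N:2]1[N:7](C)[N:5](C(=O)C(F)(F)F)[C:1](C)=[C:9]1C`

Read from left to right, both reactions drawn here are of one class: each is a 1,3-dipolar cycloaddition of an azimine to an alkyne.

One group separates the methoxycarbonyl member from the trifluoroacetyl member, and it stands on N5. In the methoxycarbonyl member N5 carries a methoxycarbonyl group, in the trifluoroacetyl member a trifluoroacetyl group. Each is bound to N5 through its carbonyl carbon; that carbon bears a methoxy oxygen in the one and a trifluoromethyl group in the other. The rest of the drawing is common to both members. The azimine is a chain of three nitrogens, N2, N7 and N5, with a double bond N2-N7; N2 and N7 each carry a methyl group, N7 has the formal positive charge and N5 the formal negative charge. The alkyne partner is a four-carbon chain with the triple bond C9-C1 at its centre and a methyl group on each of these two carbons. Two bonds form: N2-C9 and N5-C1. No bond breaks as drawn. N2-N7 drops to a single bond, and C9-C1 drops to a double bond. The changed group sits directly on a reacting atom: N5 is the nitrogen end of the new bond N5-C1. The products are uncharged five-membered rings running N5, N7, N2, C9, C1, each with its four methyl groups and, on N5, the group of its member.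

Electronic energy and the gas phase hold for every barrier here; a barrier means, for both members, the height above the separated molecules; no structure is optimised anew for either level: the geometries are those of B3LYP-D3(BJ)/def2-SVP; two barriers that lie 1.0 kcal/mol or less apart count as too close to call. At B3LYP-D3(BJ)/def2-SVP the barrier is 9.7 kcal/mol for the methoxycarbonyl member and 7.5 kcal/mol for the trifluoroacetyl member; between the two lies a gap of 2.2 kcal/mol, the trifluoroacetyl member being the lower. At B3LYP-D3(BJ)/def2-TZVP, the methoxycarbonyl member has a barrier of 15.2 kcal/mol and the trifluoroacetyl member one of 13.6 kcal/mol; the gap is 1.6 kcal/mol, and the lower barrier is the trifluoroacetyl member's. From B3LYP-D3(BJ)/def2-SVP to B3LYP-D3(BJ)/def2-TZVP the methoxycarbonyl member's barrier moves by +5.5 kcal/mol and the trifluoroacetyl member's by +6.1 kcal/mol; taken as the trifluoroacetyl member's barrier less the methoxycarbonyl member's, the gap is -2.2 kcal/mol at B3LYP-D3(BJ)/def2-SVP and -1.6 kcal/mol at B3LYP-D3(BJ)/def2-TZVP, a move of 0.6 kcal/mol. Across 532 counted pairs of 359 reactions in this class, the same change of level moves a barrier by 5.1 kcal/mol in the median and a pair's gap by 0.6 kcal/mol, sizes without sign; eight of ten gaps move by 1.4 kcal/mol or less; the order that is called at B3LYP-D3(BJ)/def2-SVP, in 355 pairs, stands at B3LYP-D3(BJ)/def2-TZVP in 311, is turned round in none and is too close to call in 44; the count holds this pair too. As for a further pair of this class, the gap at B3LYP-D3(BJ)/def2-SVP stands for the gap at B3LYP-D3(BJ)/def2-TZVP, give or take 1.4 kcal/mol in eight cases of ten; the barriers themselves move at least twice as far: 5.1 kcal/mol in the median against 0.6 kcal/mol; none of these numbers says how accurate either level is. Worked on this pair: a move of 0.6 kcal/mol, within the 1.4 kcal/mol that eight of ten keep; the order of the two holds, with the trifluoroacetyl member the lower at B3LYP-D3(BJ)/def2-SVP as at B3LYP-D3(BJ)/def2-TZVP.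

How often such an estimate holds was counted on some computed cases of the class; for further cases it may hold less often.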